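The question is how the step `Cn1cc[n:9]c1.CCC[C@H:2](C)[Cl:4]>>CCC[C@@H:2](C)[n+:9]1ccn(C)c1.[Cl-:4]` runs, where its transition state lies and how high its barrier stands. The answer starts from the structures as drawn. C2 carries Cl4, a methyl group, a propyl group and a hydrogen atom. The azole is a five-membered ring with two nitrogen atoms, one of which bears a methyl group. N9 is the other ring nitrogen and carries no substituent. In `CCC[C@@H:2](C)[n+:9]1ccn(C)c1` N9 bears the formal positive charge, and `[Cl-:4]` is the free chloride. Read from the drawing, N9-C2 forms and C2-Cl4 breaks. The step drawn here, read from left to right, is a Menshutkin-type alkylation of an azine or azole at nitrogen by an alkyl halide.

From the structures one would expect N9 to attack C2 from the side opposite Cl4. The forecaster reasoned that N9 should be a reasonably good neutral nucleophile. The forecaster argued that charge separation along the path should cost energy relative to a neutral pair. The forecaster thought that C2 should gain no help from adjacent unsaturation. The forecaster inferred a figure for the barrier from these points. It reasoned that a secondary centre and a moderately weak leaving group should make C2-Cl4 change before N9-C2. The forecaster judged that the transition state would be central. The forecaster pictured the two bond changes as one concerted stage through one saddle point.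

The level is B3LYP-D3(BJ)/ma-def2-SVP (with p functions on hydrogen) in a conductor-like polarizable continuum model of acetonitrile, the energies are given in electronic energy and a barrier is counted from the complex of the two partners, unless something else is named; the geometries were optimised in that medium too. Bond orders are Wiberg bond orders in the IAO basis.

Where does the transition state lie? The transition state lies at 40% of the stretch of the path in which the bonds change. The blind forecast that the transition state would be central holds: judged by how far the bond changes have come at the transition state, 40% on average (under 40% early, over 60% late), the transition state is central; the per cent of the stretch says where it lies on the way, which is another measure.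

How high does the energy stand at that point? The calculation finds a 24.2 kcal/mol barrier above the complex of the two partners, in electronic energy at ωB97M-V/def2-TZVP//B3LYP-D3(BJ)/ma-def2-SVP (with p functions on hydrogen) in a conductor-like polarizable continuum model of acetonitrile. The path itself carries a 17.8 kcal/mol barrier above the complex of the two partners, in electronic energy at B3LYP-D3(BJ)/ma-def2-SVP (with p functions on hydrogen) in a conductor-like polarizable continuum model of acetonitrile. The blind forecast of 24.0 kcal/mol for the barrier in electronic energy above the complex of the two partners at B3LYP-D3(BJ)/ma-def2-SVP (with p functions on hydrogen) in a conductor-like polarizable continuum model of acetonitrile was 6.2 kcal/mol too high.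

Do C2-Cl4 and N9-C2 change together or one after the other? The blind forecast that C2-Cl4 would change before N9-C2 along the path holds: along the path N9-C2 lags behind C2-Cl4. As to the shape of the path, the forecast that the path would run in one stage holds: along the path the bonds change in one stage.

The two bonds to follow at C2 are N9-C2 and C2-Cl4, and once 49% of the stretch of the path in which the bonds change lies behind, the electronic energy at B3LYP-D3(BJ)/ma-def2-SVP (with p functions on hydrogen) in a conductor-like polarizable continuum model of acetonitrile has come to 17.1 kcal/mol above the complex of the two partners; N9-C2 measures 2.27 Å (bond order 0.30), C2-Cl4 measures 2.59 Å (0.26). Staying with N9-C2 and C2-Cl4, once 99% of that stretch lies behind, the energy has come to -10.1 kcal/mol; N9-C2 measures 1.66 Å (bond order 0.84), C2-Cl4 measures 3.14 Å (0.02). From the point at 99% of that stretch the energy has 16.4 kcal/mol yet to fall to the minimum at the product end of the path. The step as a whole has a -26.5 kcal/mol reaction energy between the minima at the two ends of the path, in electronic energy at B3LYP-D3(BJ)/ma-def2-SVP (with p functions on hydrogen) in a conductor-like polarizable continuum model of acetonitrile. On the same geometries the more reliable ωB97M-V/def2-TZVP gives this step a reaction energy of -19.5 kcal/mol.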